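What sits on or next to the reacting atoms in `O=S(O)(=O)O[C@@H]([C@@H](OS(O)(=O)=O)C)c1nc2c([nH]c(nc2[n:3]c1)N)=O.[CH3:6][Br:8]>>O=S(=O)(O[C@@H]([C@H](C)OS(=O)(O)=O)c1c[n+:3](c2c(c([nH]c(N)n2)=O)n1)[CH3:6])O.[Br-:8]`? N3 is a ring nitrogen of the substrate and bears no substituent. One neighbour of N3 is a ring carbon that bears hydrogen, and the other is a ring fusion carbon. That six-membered ring holds a second nitrogen. The ring carbon between this nitrogen and the hydrogen-bearing carbon carries the side chain: two carbons in a row, each with a sulfate ester group. The fused ring carries an amino group and a ring carbonyl. In the bromomethane, C6 is a methyl carbon bonded to Br8.

The drawing shows a substitution of halide by a pyridine-type ring nitrogen.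

Which bonds change? N3-C6 forms and C6-Br8 breaks. Two neutral reactants give a cation and bromide.

What might one anticipate from these structures? The forecaster reasoned that only the mutual attraction of the ions would ease the growing charge separation. It judged N3 to be about as nucleophilic as pyridine, which is probably mistaken, as a nitrogen in such an electron-poor pyrazine ring is normally a weaker nucleophile. The forecaster reasoned that the second ring nitrogen, the ring carbonyl and the side chain would pull density away, while the amino group would push density back. The forecaster thought that acidic hydrogens of the sulfate ester groups could reach the departing bromine if the side chain folded round, and that this attraction would bring the barrier down. The forecaster reasoned that the transition state would be late since the products would sit high unless the ions stayed paired. It expected C6-Br8 to be well stretched and N3-C6 to be fairly advanced.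

What does the transition state look like? The computed structure has N3-C6 at 1.85 Å and C6-Br8 at 2.55 Å at the saddle point. Beside these lengths stand C6-Br8 at 1.95 Å at the path's start and N3-C6 at 1.48 Å at the path's end. The blind guess of 2.02 Å for N3-C6 in the transition state was 0.17 Å too long. For the leaving bromine, the forecast of 2.42 Å for C6-Br8 ended up 0.13 Å too short.

How much of each bond is present there? Here Wiberg bond orders and charges stem from GFN2-xTB. The structure carries an N3-C6 bond order of 0.52 at the transition state and a C6-Br8 bond order of 0.38.

Which partner gives electrons? The substrate has given up charge at the transition state, and the bromomethane has taken up charge at the transition state.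

How high is the climb?

The neural network potential OrbMol v2 supplied both energies and geometries.

Gas-phase electronic energy is meant, measured from the separated molecules, if nothing else is said. The step has a barrier that comes to 31.5 kcal/mol. The blind guess of 23.0 kcal/mol for the barrier was 8.5 kcal/mol too low. The barrier rests on a single initial conformer. The potential was fitted to ωB97M-V with def2-TZVPD.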